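I begin with the drawing: `c1ccccc1C[N:5](Cc1ccccc1)[C@H](CC)CO.[Br:3][CH2:8]C=C>>c1ccc(C[N+:5]([C@@H](CO)CC)([CH2:8]C=C)Cc2ccccc2)cc1.[Br-:3]`. N5 is the only nitrogen in the substrate. It has three carbon neighbours and carries no hydrogen. Two of those neighbours are the methylene carbons of two benzyl groups. The third is a stereocentre bearing an ethyl group and a hydroxymethyl group. C8 in the allyl bromide carries Br3 and two hydrogens, and its other neighbour is the vinyl group.

As drawn, the step is a halide displacement at carbon by a tertiary amine.

I list the changes. One bond forms, N5-C8. One bond breaks, C8-Br3. The hydroxyl group keeps its bonds, and so does the vinyl group. In the product N5 carries a formal positive charge, and Br3 stands alone as bromide. That leaves me with four questions. How long are the two reacting bonds at the transition state? How far has each one changed there? Which partner gives up electrons? How high does the barrier lie?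

I take the lengths now. The allyl bromide shows C8-Br3 of length 1.96 Å at the start of the path. The transition state has N5-C8 of length 2.00 Å and C8-Br3 at 2.69 Å at the saddle point. The product has N5-C8 of length 1.53 Å at the path's end.

Next I need a measure of bonding. Charges and Wiberg bond orders are from GFN2-xTB. At the saddle point I find an N5-C8 bond order of 0.37 in the transition state, beside a C8-Br3 bond order of 0.40.

Now the electrons. The substrate has given up charge at the saddle point, and the allyl bromide has taken up charge at the transition state.

One question remains, the height.

The energies and coordinates were computed with a neural network potential named OrbMol v2.

Barriers start from the isolated molecules, in gas-phase electronic energy, unless said otherwise.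

The calculation returns a 27.2 kcal/mol barrier. A single initial conformer lies behind the barrier. The potential imitates ωB97M-V/def2-TZVPD.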